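The forecaster could see the structures, the bonds that change and the question asked, and it could see no number of the calculation. The reaction as drawn is `c1ccc([N-:8][N+:3]#[CH:6])cc1.CCOC[C:2]#[CH:5]>>CCOC[c:2]1[n:8](-c2ccccc2)[n:3][cH:6][cH:5]1`.

The step drawn here, read from left to right, is a 1,3-dipolar cycloaddition of a nitrile imine to an alkyne.

Partner A is `[CH:6]#[N+:3][N-:8]c1ccccc1`, which bears N3, C6 and N8, and partner B is `[CH:5]#[C:2]COCC`, which bears C2 and C5. In partner A, N3 sits between N8, which bears the phenyl group, and C6, which bears one hydrogen. In partner B, C2 and C5 share a triple bond; C5 bears one hydrogen and C2 bears the ethoxymethyl group. Two bonds form, C6-C5 and N8-C2, and they close a ring of five atoms.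

What should the meeting of these partners look like? The forecaster reasoned that C6 should carry the larger frontier-orbital lobe and meet a carbon bearing hydrogen. It reasoned that N8 should be delocalised onto the phenyl ring and approach a carbon bearing a substituent. From these two points it expected a distance of its own for each forming bond at the transition state, with both still long.

How high should the climb be? The forecaster reasoned that a nitrile imine was a reactive dipole of high energy and that the alkyne was only mildly activated. It expected the cost of bringing two molecules together to raise the free-energy barrier above the electronic one. It also reasoned that the strongly exothermic closing of the ring should push the transition state toward the reactant side. The forecaster concluded that the transition state should be early.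

How far apart, then, do the reacting atoms stand at the saddle point? This structure has a single imaginary frequency of 367i cm-1. C6-C5 makes up 87% of the stretching of the two forming bonds in the imaginary mode, while N8-C2 makes up 13% of the stretching of the two forming bonds in the imaginary mode. The optimised geometry has C6-C5 at 2.28 Å at the transition state. The forecast of 2.20 Å for C6-C5 turned out 0.08 Å too short, which counts as a hit. The other forming bond appears as N8-C2 at 2.57 Å. The forecast of 2.45 Å for N8-C2 turned out 0.12 Å too short, which counts as a hit. The finished ring has C6-C5 at 1.42 Å at the product end of the path and N8-C2 at 1.38 Å.

What has happened to the bonding by this point? Charges are IAO charges and bond orders are Wiberg bond orders in the IAO basis, at B3LYP-D3(BJ)/def2-SVP. The new links show C6-C5 with a bond order of 0.24 at the transition state and N8-C2 with a bond order of 0.14. The bonds already present in the partners show N3-N8 with a bond order of 1.43, C6-N3 with a bond order of 2.13 and C5-C2 with a bond order of 2.64. C6-C5 has made 18% of its change in bond order, and N8-C2 has made 11% of its change in bond order. On average the two forming bonds stand at 15% of their change in bond order. The blind forecast that the transition state would be early holds: the transition state is early.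

Does the path break into parts? Along the path the bonds change in one stage. Along the path N8-C2 lags behind C6-C5.

What remains is the energy of the step. What follows is free energy (harmonic, 1 atm) at ωB97M-V/def2-TZVP on geometries from B3LYP-D3(BJ)/def2-SVP in the gas phase, with each barrier counted from the separated molecules, wherever nothing else is named. Among the frontier orbitals, the gap from the HOMO of partner B to the LUMO of partner A at B3LYP-D3(BJ)/def2-SVP, 5.7 eV, is smaller than the gap from the HOMO of partner A to the LUMO of partner B at B3LYP-D3(BJ)/def2-SVP, 6.5 eV. Reshaping the molecules takes its share: the calculation needs 8.9 kcal/mol of electronic energy to distort partner A into its transition-state shape at B3LYP-D3(BJ)/def2-SVP in the gas phase. Partner B takes 5.4 kcal/mol of electronic energy to distort partner B into its transition-state shape at B3LYP-D3(BJ)/def2-SVP in the gas phase. Against these stands an electronic interaction energy of -10.4 kcal/mol between the two distorted partners at the transition state at B3LYP-D3(BJ)/def2-SVP in the gas phase. The electronic profile shows a 3.8 kcal/mol barrier above the separated molecules, in electronic energy at B3LYP-D3(BJ)/def2-SVP in the gas phase. The step as a whole has a reaction energy that comes to -91.5 kcal/mol between the separate, relaxed molecules of the two sides, in free energy (harmonic, 1 atm) at ωB97M-V/def2-TZVP//B3LYP-D3(BJ)/def2-SVP in the gas phase.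

The climb to the transition state comes out as a 19.9 kcal/mol barrier above the separated molecules, in free energy (harmonic, 1 atm) at ωB97M-V/def2-TZVP//B3LYP-D3(BJ)/def2-SVP in the gas phase. The blind forecast of 23.0 kcal/mol for the barrier in free energy (harmonic, 1 atm) above the separated molecules at ωB97M-V/def2-TZVP//B3LYP-D3(BJ)/def2-SVP in the gas phase turned out 3.1 kcal/mol too high.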